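The bonds to be made and broken go by the atom labels in this reaction: `O=[C:8](O)[NH2:4].N[CH:9]=[O:5]>>N[CH:9]([O:5][C:8](=O)O)[NH2:4]`. The bonds that change in this step: a carbon-nitrogen bond forms, a carbon-oxygen bond forms, a carbon-nitrogen bond breaks and a carbon-oxygen double bond becomes a single bond; the members of its class, steps that start from two molecules, drawn from a public data set and recomputed here, share this pattern. Membership goes by the changing bonds and by which of them share an atom, not by what else the molecules bear; the largest member has 10 non-hydrogen atoms.

On the left stand two small neutral molecules. One is carbamic acid, `O=[C:8](O)[NH2:4]`. Its carbon C8 bears three groups: a doubly bonded oxygen, a hydroxyl group and the amino nitrogen N4, which carries two hydrogens. The other is formamide, `N[CH:9]=[O:5]`. Its carbon C9 bears one hydrogen and an amino group, and it is doubly bonded to the oxygen O5.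

For a chemist planning this on a drawing, four bonds need attention. N4-C9 forms, and this puts the amino nitrogen of the acid on the formamide carbon. C8-O5 forms, and this puts the formamide oxygen on the acid carbon. C8-N4 breaks. C9-O5 drops to a single bond. These bonds run round N4, C9, O5 and C8, and at the saddle point those reacting atoms form a ring of four atoms.

The product is `N[CH:9]([O:5][C:8](=O)O)[NH2:4]`. Its new bonds give C9 four single-bonded neighbours: one hydrogen, two amino groups and O5. O5 now links C9 to C8, and C8 bears O5, the doubly bonded oxygen and the hydroxyl group.

The two barriers are taken from the separated molecules; one level serves throughout, B3LYP-D3(BJ)/def2-SVP, for geometries and harmonic frequencies too; free energies are for ideal gases at 1 atm each, 298.15 K; in this class two molecules meet at the saddle point. To reach a free energy of activation the electronic barrier is corrected for zero-point energy, for thermal enthalpy and, through minus the temperature times its change, for entropy. The electronic barrier of this step, 49.1 kcal/mol, becomes 63.7 kcal/mol in free energy: the correction amounts to +14.6 kcal/mol. By itself the entropy term is +14.2 kcal/mol: two molecules that moved freely are one unit at the saddle point, and that motion is now vibration. 120 steps of the class are counted: their median correction is +14.0 kcal/mol, and four of five run from +11.8 kcal/mol to +15.4 kcal/mol; this step's correction lies inside that range. To estimate a further step of this class, add 14.0 kcal/mol to its electronic barrier and expect to be within 2.2 kcal/mol, as for at least four in five counted steps. 49.1 kcal/mol plus 14.0 kcal/mol makes 63.1 kcal/mol; computed: 63.7 kcal/mol; the gap, 0.6 kcal/mol, lies inside the margin.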